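Note to self: start from the drawing and read what sits on each reacting atom. One partner is the azomethine ylide `C/[N+:8]([CH2-:2])=[CH:3]\[C:9](C)=O`. C2 is a bare methylene end with the formal negative charge. N8 carries a methyl group and the formal positive charge, and it is double-bonded to C3. C3 holds one hydrogen and the acetyl group, attached through C9. The other partner is the terminal alkyne `FC(F)(F)OC[C:1]#[CH:4]`. C4 is the end that keeps its hydrogen, and C1 holds the trifluoromethoxymethyl arm.

Each ylide end has to bond to one alkyne carbon, and the product is a five-membered ring with one nitrogen in it. The ring keeps one carbon-carbon double bond, and the carbon-nitrogen double bond of the ylide is gone. The fork is simply which alkyne carbon meets which ylide end. On the path called substituted carbon at unsubstituted carbon, C3-C4 and C2-C1 form: `C/[N+:8]([CH2-:2])=[CH:3]\[C:9](C)=O.FC(F)(F)OC[C:1]#[CH:4]>>C[N:8]1[CH2:2][C:1](COC(F)(F)F)=[CH:4][C@@H:3]1[C:9](C)=O`. There the acetyl group and the arm are separated by C4 in the ring. On the path called substituted carbon at substituted carbon, C3-C1 and C2-C4 form, and the product is `C[N:8]1[CH2:2][CH:4]=[C:1](COC(F)(F)F)[C@@H:3]1[C:9](C)=O`. Here C3 is bonded to C1, so the acetyl group and the arm sit on neighbouring ring carbons.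

What would one expect from the structures alone? The forecaster reasoned that the acetyl group would drain electron density from C3 and leave C2 the nucleophilic end. It reasoned that the arm on C1 would polarize the triple bond and make C4 the electrophilic alkyne carbon. In the forecaster's view, C2 should pair with C4 and C3 with C1. The acetyl group beside C1 would be a penalty on that pairing. The forecaster judged that this penalty would count for less than the electronic match. The forecaster expected that the substituted carbon at substituted carbon path would have the lower barrier.

Energies are given in electronic energy at ωB97M-V/def2-TZVP//B3LYP-D3(BJ)/def2-SVP in the gas phase and a barrier is counted from the separated molecules, unless something else is named. On the barriers, the blind forecast that the substituted carbon at substituted carbon path would have the lower barrier does not hold: the barrier in electronic energy above the separated molecules at ωB97M-V/def2-TZVP//B3LYP-D3(BJ)/def2-SVP in the gas phase on the substituted carbon at unsubstituted carbon path, 2.5 kcal/mol, and that on the substituted carbon at substituted carbon path, 1.7 kcal/mol, are about the same. The barrier in electronic energy above the separated molecules at ωB97M-V/def2-TZVP//B3LYP-D3(BJ)/def2-SVP in the gas phase of the substituted carbon at substituted carbon path and that of the substituted carbon at unsubstituted carbon path lie 0.8 kcal/mol apart, which counts as about the same. The substituted carbon at substituted carbon path and the substituted carbon at unsubstituted carbon path lie too close to name a winner.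

Now the transition states, both of them with the acetyl carbonyl group s-cis to the reacting C3-N8 double bond. By bond order is meant the Wiberg bond order in the IAO basis, at B3LYP-D3(BJ)/def2-SVP. Look at the new bonds one path at a time. C3-C4 has covered 23% of the way to its product bond order at the transition state of the substituted carbon at unsubstituted carbon path, and C2-C1 has covered 23% of the way to its product bond order. At the transition state of the substituted carbon at unsubstituted carbon path, C2-C1 and C3-C4 are about equally far along. Over on the rival path, C3-C1 has covered 18% of the way to its product bond order at the transition state of the substituted carbon at substituted carbon path, and C2-C4 has covered 27% of the way to its product bond order.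

How even is the making of the two bonds on each path? The synchronicity at the transition state of the substituted carbon at substituted carbon path, 0.78, is smaller than that at the transition state of the substituted carbon at unsubstituted carbon path, 0.99. And how far along is each saddle point overall? The mean share of their change in bond order that the two forming bonds have made at the transition state of the substituted carbon at unsubstituted carbon path, 23%, and that at the transition state of the substituted carbon at substituted carbon path, 22%, are about the same, and the transition state is early in both paths.

Past the saddle points lie the two ring products of the drawing. For these, the reaction energy in electronic energy between the separate, relaxed molecules of the two sides at ωB97M-V/def2-TZVP//B3LYP-D3(BJ)/def2-SVP in the gas phase on the substituted carbon at unsubstituted carbon path, -78.6 kcal/mol, and that on the substituted carbon at substituted carbon path, -79.2 kcal/mol, are about the same.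

The barriers can also be read at the level of the geometries: the barrier in electronic energy above the separated molecules at B3LYP-D3(BJ)/def2-SVP in the gas phase on the substituted carbon at substituted carbon path, -1.7 kcal/mol, is lower than that on the substituted carbon at unsubstituted carbon path, -0.3 kcal/mol.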